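Which groups sit on the reacting atoms of `C[C:8]#[N+:9][C-:4](c1ccccc1Cl)[CH:1]=[CH2:5]>>C[C:8]1=[N:9][C:4](c2ccccc2Cl)=[CH:1][CH2:5]1`? C8 carries a methyl group. C4 carries a phenyl ring with a chlorine at the ortho position, and it carries the vinyl group as well. C1 is the vinyl carbon bonded to C4 and has one hydrogen; C5 is the end of the vinyl group, a methylene with two hydrogens. N9 carries no group of its own and stands between C8 and C4.

As drawn, from left to right, this step is a 1,5-electrocyclisation of a C-vinyl nitrile ylide.

What does the reactant look like along its reacting atoms? They form one open chain of five atoms, in the sequence C8, N9, C4, C1, C5. C8-N9 is drawn as a triple bond, and C1-C5 is drawn as a double bond. N9 bears a formal positive charge and C4 a formal negative charge.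

Which atoms become newly bonded? The two ends of the chain are C8 and C5. A new single bond, C8-C5, forms between them, and it is the one bond in this step that is new.

What happens to the bonds along the chain? C1-C5 drops to a single bond. C4-C1 rises to a double bond. C8-N9 drops to a double bond.

What is new in the product? It has a five-membered ring holding one nitrogen, and it is neutral as drawn, with both formal charges gone. The methyl group and the chlorophenyl group now sit on ring carbons, and the methylene C5 links C1 to C8.

The geometries come from B3LYP-D3(BJ)/def2-SVP; the barriers, electronic energies in the gas phase, count from the reactant at its lowest located minimum.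

This step's barrier is 13.2 kcal/mol at B3LYP/def2-SVP and 12.9 kcal/mol at B3LYP-D3(BJ)/def2-SVP: it moves by -0.3 kcal/mol. Over 66 steps of the class, computed alike, that change has a median of -0.8 kcal/mol; its middle eight tenths run from -1.5 kcal/mol to -0.2 kcal/mol: this step lies inside that span. What to allow for on a next step of this class computed alike: 0.7 kcal/mol around the barrier at B3LYP/def2-SVP with the class's median added, as in eight of ten or more of these steps. On this step itself 13.2 kcal/mol with the median added gives 12.4 kcal/mol, 0.5 kcal/mol from the 12.9 kcal/mol at B3LYP-D3(BJ)/def2-SVP: within that allowance; with nothing added the two barriers lie 0.3 kcal/mol apart; this step is itself among the 66 steps counted.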